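Question: for the rearrangement `C[Si](C)(C)C[C:1]([O:7][CH2:4][CH:5]=[CH2:2])=[CH2:3]>>C[Si](C)(C)C[C:1](=[O:7])[CH2:3][CH2:2][CH:5]=[CH2:4]`, how does the computed barrier differ between the levels applied to the same optimised structures?

Start with the groups around the reacting atoms in `C[Si](C)(C)C[C:1]([O:7][CH2:4][CH:5]=[CH2:2])=[CH2:3]`. C1 carries three things: the terminal methylene C3 through a double bond, the oxygen O7, and a methylene group that bears the trimethylsilyl group. O7 is bonded on its other side to the methylene C4, C4 to C5, and C5 holds a double bond to the terminal methylene C2. The silicon-bearing arm is attached to C1 but takes no part in the bond changes. The six atoms C3, C1, O7, C4, C5 and C2 lie in one unbroken chain, with a terminal methylene carbon at each end.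

In the product `C[Si](C)(C)C[C:1](=[O:7])[CH2:3][CH2:2][CH:5]=[CH2:4]` the two chain ends are joined. C3-C2 forms and O7-C4 breaks. C1-O7 rises to a double bond, which gives the ketone, and C4-C5 rises to a double bond, which gives the new terminal alkene. C3-C1 drops to a single bond, and C5-C2 drops to a single bond. At the saddle point the reacting atoms form a ring of six atoms in a chair shape. This saddle point and the minima on both sides were optimised at B3LYP-D3(BJ)/def2-SVP in the gas phase; each of the other levels is a single point on those structures.

Two things are open. What does going to each other level do to the barrier? How high is the barrier at each of them? An energy needs its convention: barriers are counted from the reactant at its lowest located minimum; unless something else is named they are given in electronic energy, in the gas phase, at B3LYP-D3(BJ)/def2-SVP.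

The shifts come before the barriers, with the two basis sets of one functional followed by the remaining level. Going from B3LYP-D3(BJ)/def2-SVP to M06-2X/6-311+G(d,p)//B3LYP-D3(BJ)/def2-SVP, in electronic energy in the gas phase, raises the barrier, counted from the reactant at its lowest located minimum, by 4.4 kcal/mol. For the second basis set, going from B3LYP-D3(BJ)/def2-SVP to M06-2X/def2-TZVP//B3LYP-D3(BJ)/def2-SVP, in electronic energy in the gas phase, raises the barrier, counted from the reactant at its lowest located minimum, by 5.3 kcal/mol. Finally, going from B3LYP-D3(BJ)/def2-SVP to ωB97X-D/def2-SVP//B3LYP-D3(BJ)/def2-SVP, in electronic energy in the gas phase, raises the barrier, counted from the reactant at its lowest located minimum, by 6.2 kcal/mol.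

Now the barriers themselves, in that order of levels: on the geometries optimised at B3LYP-D3(BJ)/def2-SVP, the saddle point's and those of the minima on both sides, the barrier in electronic energy above the reactant at its lowest located minimum in the gas phase comes to 27.5 kcal/mol at B3LYP-D3(BJ)/def2-SVP, 31.9 kcal/mol at M06-2X/6-311+G(d,p), 32.8 kcal/mol at M06-2X/def2-TZVP and 33.7 kcal/mol at ωB97X-D/def2-SVP.

The energy of the ketone relative to the enol ether remains. The geometry's own level yields a reaction energy in electronic energy between the separate, relaxed molecules of the two sides at B3LYP-D3(BJ)/def2-SVP in the gas phase that comes to -21.7 kcal/mol. The single points then give a reaction energy in electronic energy between the separate, relaxed molecules of the two sides at M06-2X/6-311+G(d,p)//B3LYP-D3(BJ)/def2-SVP in the gas phase that comes to -21.4 kcal/mol. Next stands a reaction energy in electronic energy between the separate, relaxed molecules of the two sides at M06-2X/def2-TZVP//B3LYP-D3(BJ)/def2-SVP in the gas phase that comes to -20.0 kcal/mol. The remaining single point has a reaction energy in electronic energy between the separate, relaxed molecules of the two sides at ωB97X-D/def2-SVP//B3LYP-D3(BJ)/def2-SVP in the gas phase that comes to -23.5 kcal/mol.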